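`c1csc([C:8]#[N+:9][O-:1])c1.C[C:3]#[C:4]CO`

Two small molecules meet here. One has a thiophene ring on C8, joined through the ring carbon next to sulfur, and a triple bond runs from C8 to N9. N9 bears a formal positive charge and is bound to O1, which bears a formal negative charge. So the chain C8, N9, O1 has a carbon at one end and an oxygen at the other. The other molecule has a triple bond between C3 and C4. C3 carries a methyl group and C4 a hydroxymethyl group, and neither atom of that triple bond carries a hydrogen.

The reaction as drawn is `c1csc([C:8]#[N+:9][O-:1])c1.C[C:3]#[C:4]CO>>C[c:3]1[o:1][n:9][c:8](-c2cccs2)[c:4]1CO`.

The step drawn here, read from left to right, is a 1,3-dipolar cycloaddition of a nitrile oxide to an alkyne.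

Two bonds form, C8-C4 and O1-C3. Each joins one end of the chain to one end of the triple bond. The new ring has five atoms. Read around it, O1 is bound to N9, N9 to C8, C8 to C4, C4 to C3, and C3 back to O1. The carbon with the methyl group thus ends up bound to oxygen, and the carbon with the hydroxymethyl group ends up bound to the carbon with the thiophene ring. Neither the thiophene ring nor the oxygen of the side chain is among the atoms that gain a new bond.

Numbers come in from here on. Here the level is B3LYP-D3(BJ)/def2-SVP in the gas phase, energies are told in electronic energy and a barrier is measured from the complex of the two partners, save where something else is named. By bond order is meant the Wiberg bond order in the IAO basis, by charge the IAO charge.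

How far apart do C8 and C4 stand, and O1 and C3, near the start of the stretch, and at what energy? Once 2% of the stretch of the path in which the bonds change lies behind, the electronic energy at B3LYP-D3(BJ)/def2-SVP in the gas phase has come to 13.5 kcal/mol above the complex of the two partners; C8-C4 measures 2.52 Å (bond order 0.07), O1-C3 measures 2.52 Å (0.06).

Where does the transition state lie? The transition state comes at 24% of the stretch of the path in which the bonds change.

Is it early or late? Early or late is judged here by the bond orders: on average the two forming bonds have come 19% of their way at the transition state (early under 40%, late over 60%), which makes it early; the place on the way, in per cent of the stretch, is a second measure. Along the path the bonds change in one stage.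

How high is the transition state? The climb comes out as a 17.5 kcal/mol barrier at B3LYP-D3(BJ)/def2-SVP in the gas phase, in electronic energy, above the complex of the two partners. Beside it stands a 19.6 kcal/mol barrier at ωB97M-V/def2-TZVP//B3LYP-D3(BJ)/def2-SVP in the gas phase, in electronic energy, above the complex of the two partners.

What lengths and bond orders do C8-C4 and O1-C3 reach towards the close of the stretch? Once 97% of the stretch of the path in which the bonds change lies behind, the electronic energy at B3LYP-D3(BJ)/def2-SVP in the gas phase has come to 52.3 kcal/mol below the complex of the two partners; C8-C4 measures 1.50 Å (bond order 1.14), O1-C3 measures 1.46 Å (1.03). The path goes on beyond the point at 97% of that stretch: the energy there is still 21.0 kcal/mol above the minimum at the product end of the path. The calculation gives a -73.3 kcal/mol reaction energy at B3LYP-D3(BJ)/def2-SVP in the gas phase, in electronic energy, between the minima at the two ends of the path.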